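The problem: take the step `N[C:5]1=[C:4](O)[CH2:8][NH:1]1>>[H]/[N:1]=[C:5](/N)[C:4](O)=[CH2:8]`. How high is the barrier above the reactant, and what is the reaction energy? The convention for the answer comes next. The RGD1 data set reports no path followed from this saddle point at a DFT level; it assigned the saddle point to this reaction with a trained classifier. The saddle point and the energies are the set's: electronic energies at B3LYP-D3/TZVP in the gas phase, each side as the set optimised it. Ours, at B3LYP-D3(BJ)/def2-SVP on the set's geometries, are the bond orders (Wiberg, IAO basis) and the IAO charges. The direction told here is the opposite of the one that the set lists, and the barrier at the set's level is counted from the set's own energies of the saddle point and of the side told here as the reactant.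

I read the reactant. It is a four-membered ring: N1, C5, C4 and C8. C5 carries an amino group, C4 carries a hydroxyl group, and C8 is a methylene carbon next to N1. C5 and C4 share the drawn double bond.

Now the product. It is an open chain. N1 keeps its hydrogen and is drawn doubly bonded to C5. C8 is a terminal methylene, drawn doubly bonded to C4. So I commit to the bookkeeping. C8-N1 breaks. C4-C8 rises to a double bond. C5-C4 drops to a single bond. C5-N1 rises to a double bond. One bond is lost, none is new, and the reacting atoms are the ring atoms themselves.

What kind of transition state is this? The four reacting atoms form a ring of four atoms there. How far apart are C8 and N1 in it? The optimised saddle point has a C8-N1 distance of 2.00 Å at the transition state, with a bond order of 0.61 for C8-N1. How large is that as a share of the change? In the calculation, C8-N1 stands at 40% of its change in bond order. And the three bonds that trade their orders? Around the rest of the ring I find a bond order of 1.28 for C4-C8, a bond order of 1.38 for C5-C4 and a bond order of 1.32 for C5-N1. Where does that place the saddle point between the two sides? By the computed bond orders, the transition state is early.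

Now the energies. How high is the climb for opening the ring? The calculation gives a 23.9 kcal/mol barrier above the reactant. What does the open chain come to against the ring? The computed answer is a -32.7 kcal/mol reaction energy. What does closing the ring again cost? For the back reaction the same energies yield a 56.6 kcal/mol reverse barrier above the product.

The answer: a barrier of 23.9 kcal/mol above the reactant at B3LYP-D3/TZVP; a reaction energy of -32.7 kcal/mol at B3LYP-D3/TZVP.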